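I start with the ring of atoms in which the bonds change, and the drawn step gives me its members: `CC(=O)O[C:5]([CH:9]=[CH2:8])=[CH2:4].N#C[C:2]#[CH:3]>>CC(=O)O[C:5]1=[CH:9][CH2:8][CH:3]=[C:2](C#N)[CH2:4]1`. At the saddle point the reacting atoms form a ring of six atoms: C4, C5, C9, C8, C3 and C2.

The step drawn here, read from left to right, is a Diels-Alder reaction with an alkyne as the dienophile.

I walk round that ring. C8-C3 is a new bond. C4-C2 is a new bond. C9-C5 rises to a double bond. C8-C9 drops to a single bond. C5-C4 drops to a single bond. C3-C2 is drawn triple on the left and double on the right. The ester oxygen stays on C5, and the cyano group stays on C2.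

Now the geometry. The saddle point and the minima on both sides were optimised at B3LYP-D3(BJ)/def2-SVP, and every other level here is a single point on those geometries. Two questions are open. How high is the barrier? How far does that number differ from level to level?

Unless something else is named, an energy here is an electronic energy at B3LYP-D3(BJ)/def2-SVP in the gas phase and a barrier is counted from the separated molecules.

I begin at the geometry's own level. The calculation gives a 13.7 kcal/mol barrier in electronic energy above the separated molecules at B3LYP-D3(BJ)/def2-SVP in the gas phase. For the step as a whole I write down a reaction energy that comes to -68.9 kcal/mol in electronic energy between the separate, relaxed molecules of the two sides at B3LYP-D3(BJ)/def2-SVP in the gas phase.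

Next I keep the basis set and take the two other levels that share it, one at a time. The first of them has a 21.5 kcal/mol barrier in electronic energy above the separated molecules at B3LYP/def2-SVP//B3LYP-D3(BJ)/def2-SVP in the gas phase. For the two sides I note a reaction energy that comes to -62.8 kcal/mol in electronic energy between the separate, relaxed molecules of the two sides at B3LYP/def2-SVP//B3LYP-D3(BJ)/def2-SVP in the gas phase. In electronic energy in the gas phase, the change from B3LYP-D3(BJ)/def2-SVP to B3LYP/def2-SVP//B3LYP-D3(BJ)/def2-SVP raises the barrier, counted from the separated molecules, by 7.8 kcal/mol.

Now the second. I find a 12.2 kcal/mol barrier in electronic energy above the separated molecules at PBE0-D3(BJ)/def2-SVP//B3LYP-D3(BJ)/def2-SVP in the gas phase. Beside it stands a reaction energy that comes to -79.7 kcal/mol in electronic energy between the separate, relaxed molecules of the two sides at PBE0-D3(BJ)/def2-SVP//B3LYP-D3(BJ)/def2-SVP in the gas phase. In electronic energy in the gas phase, the change from B3LYP-D3(BJ)/def2-SVP to PBE0-D3(BJ)/def2-SVP//B3LYP-D3(BJ)/def2-SVP lowers the barrier, counted from the separated molecules, by 1.5 kcal/mol.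

Then I go back to the functional of the geometry and change the basis set. Here I get a 15.2 kcal/mol barrier in electronic energy above the separated molecules at B3LYP-D3(BJ)/def2-TZVP//B3LYP-D3(BJ)/def2-SVP in the gas phase. The two sides give a reaction energy that comes to -63.4 kcal/mol in electronic energy between the separate, relaxed molecules of the two sides at B3LYP-D3(BJ)/def2-TZVP//B3LYP-D3(BJ)/def2-SVP in the gas phase. In electronic energy in the gas phase, the change from B3LYP-D3(BJ)/def2-SVP to B3LYP-D3(BJ)/def2-TZVP//B3LYP-D3(BJ)/def2-SVP raises the barrier, counted from the separated molecules, by 1.5 kcal/mol.

Two levels remain, and they share a basis set of their own. One computes a 17.8 kcal/mol barrier in electronic energy above the separated molecules at M06-2X/6-311+G(d,p)//B3LYP-D3(BJ)/def2-SVP in the gas phase. With it comes a reaction energy that comes to -67.6 kcal/mol in electronic energy between the separate, relaxed molecules of the two sides at M06-2X/6-311+G(d,p)//B3LYP-D3(BJ)/def2-SVP in the gas phase. In electronic energy in the gas phase, the change from B3LYP-D3(BJ)/def2-SVP to M06-2X/6-311+G(d,p)//B3LYP-D3(BJ)/def2-SVP raises the barrier, counted from the separated molecules, by 4.1 kcal/mol.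

The other one closes my list. It has an 18.6 kcal/mol barrier in electronic energy above the separated molecules at ωB97X-D/6-311+G(d,p)//B3LYP-D3(BJ)/def2-SVP in the gas phase. I set down a reaction energy that comes to -71.0 kcal/mol in electronic energy between the separate, relaxed molecules of the two sides at ωB97X-D/6-311+G(d,p)//B3LYP-D3(BJ)/def2-SVP in the gas phase. In electronic energy in the gas phase, the change from B3LYP-D3(BJ)/def2-SVP to ωB97X-D/6-311+G(d,p)//B3LYP-D3(BJ)/def2-SVP raises the barrier, counted from the separated molecules, by 4.9 kcal/mol.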